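Begin with the bonds to make and break, and read them off the reaction as drawn: `C[c:5]1[n:2][n:1][c:11](-c2ccc(C(=O)NCCCC[C@@H](N)CS)cc2)[n:4][n:10]1.[CH2:7]=[CH:3]OC>>C(CNC(c1ccc(cc1)[C@:11]12[N:4]=[N:10][C@@:5]([N:2]=[N:1]1)(C)[C@H:3]([CH2:7]2)OC)=O)CC[C@@H](N)CS`. You need two new bonds, C11-C7 and C5-C3. Which bonds break outright? None. Instead, C7-C3 drops to a single bond. In the nitrogen ring, N2-N1 and N4-N10 each rise to a double bond, while N1-C11, C11-N4, C5-N2 and C5-N10 each drop to a single bond. This is a cycloaddition of an alkene to a tetrazine, as far as the bicycle that still holds nitrogen.

What sits on the reacting atoms? C5 carries a methyl group, and C11 carries the benzene ring with its amide chain. C3 carries the methoxy group, and C7 is the methylene end of the methyl vinyl ether. You now have two questions. How far has each new bond come at the saddle point, and which partner gives up charge there? The energies and coordinates were taken from OrbMol v2 (a neural network potential). The potential was built to copy ωB97M-V with def2-TZVPD. A small network trained on similar steps at the potential's target DFT level corrected both geometries and energies.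

First, a word on terms: charges and Wiberg bond orders were taken from GFN2-xTB. Now look at the transition state. C11-C7 in the transition state, 1.99 Å, is shorter than C5-C3, 2.20 Å. Set beside these, the two new bonds show a C11-C7 distance of 1.55 Å at the product end and a C5-C3 distance of 1.56 Å in the path's last minimum.

Back at the transition state, the new bonds have a bond order of 0.41 for C11-C7 at the saddle and a bond order of 0.26 for C5-C3. The alkene link shows a bond order of 1.43 for C7-C3. In the ring, the two nitrogen-nitrogen links show a bond order of 1.56 for N2-N1 and a bond order of 1.54 for N4-N10. Around C11 you see a bond order of 1.17 for N1-C11 and a bond order of 1.19 for C11-N4. Around C5 you see a bond order of 1.24 for C5-N2 and a bond order of 1.24 for C5-N10.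

And the charge? The methyl vinyl ether has given up electron density at the saddle point, and the substrate has taken up electron density at the transition state.

How high is the barrier, and where does the step finish? Barriers are counted from the separated molecules, in gas-phase electronic energy. This step has a barrier that comes to 15.8 kcal/mol. It finishes with a -16.7 kcal/mol reaction energy between the separated, relaxed molecules of the two sides. The path started from one initial conformer.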